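The reacting atoms of this unsaturated aldehyde sit in one short chain, and the groups around them can be read directly from the drawing: `C=[CH:7][CH2:4][CH:3]=O>>C=[C:7]=[CH2:4].O=[CH2:3]`. Read along the chain, the reactant is an alkene, then a methylene group, then an aldehyde group. C3 is the aldehyde carbon, which carries the oxygen through a double bond. C4 is the methylene group, joined to C3 on one side and to C7 on the other. C7 is the internal carbon of the terminal alkene and carries H7, a vinylic hydrogen. The right-hand side holds two molecules, allene `C=C=C` and formaldehyde `C=O`, so the step is a fragmentation.

The drawing also fixes the bonds that change. C3-H7 forms, C7-H7 breaks and C4-C3 breaks, while C4-C7 rises to a double bond. C7 becomes the central carbon of the allene, and C4 becomes one of its methylene ends. C3 keeps its oxygen and receives H7, which makes it the carbon of formaldehyde. H7 has to travel from C7 to C3, two carbons joined through C4. The reacting atoms form a ring of four atoms at the transition state: H7, C7, C4 and C3.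

The forecaster reasoned that a four-centre shift of a vinylic hydrogen should be strongly disfavoured. It argued that the barrier should approach outright homolysis of the allylic C4-C3 bond and should fall somewhat short of it. The forecaster judged that allene and formaldehyde together should lie above the aldehyde. It concluded that this endothermicity would push the transition state late. The forecaster expected C4-C3 to be by far the weaker of the two bonds that break, since its rupture would generate allylic delocalisation. The C7-H7 bond was thought to be strong, and it should give way only once C3 had become radical-like and close enough to accept the hydrogen. The forecaster expected C4-C3 to stretch well ahead of any real motion of H7, with the hop to C3 coming only near the end. It pictured the path as two consecutive events in place of one synchronous motion.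

These expectations come from the drawing alone, and the calculation can now be set against them. For what follows, the level is B3LYP-D3(BJ)/def2-SVP in the gas phase and the energies are given in electronic energy, unless something else is named; a barrier is counted from the minimum at the reactant end of the path. By bond order is meant the Wiberg bond order in the IAO basis. A discussion of one case can claim only what the path shows, so the account keeps to the stretch in which the bonds change and to two points chosen along it.

Where on that stretch does the transition state lie? The transition state comes at 55% of the stretch of the path in which the bonds change. At the saddle point attention belongs on H7, placed between C7 and C3, and on the C4-C3 distance. At 55% of the stretch of the path in which the bonds change the electronic energy at B3LYP-D3(BJ)/def2-SVP in the gas phase is 87.6 kcal/mol above the minimum at the reactant end of the path, with C3-H7 at 1.26 Å (bond order 0.59), C7-H7 at 1.57 Å (0.25), C4-C3 at 1.88 Å (0.54). At the transition state, C3-H7 is further along than C4-C3, and C7-H7 is further along than C4-C3 at the transition state.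

The climb to this point comes to an 87.6 kcal/mol barrier in electronic energy above the minimum at the reactant end of the path at B3LYP-D3(BJ)/def2-SVP in the gas phase. Beside it stands an 89.7 kcal/mol barrier in electronic energy above the minimum at the reactant end of the path at ωB97M-V/def2-TZVP//B3LYP-D3(BJ)/def2-SVP in the gas phase. As for the height, the blind forecast of 80.0 kcal/mol for the barrier in electronic energy above the minimum at the reactant end of the path at B3LYP-D3(BJ)/def2-SVP in the gas phase came out 7.6 kcal/mol too low. The blind forecast that the transition state would be late holds: judged by how far the bond changes have come, the transition state is late.

Do the bonds change together or one after the other? C7-H7 is half changed at 46% of the stretch of the path in which the bonds change; C3-H7 is half changed at 49% of that stretch; C4-C3 is half changed at 57% of that stretch. The sequence of the two cleavages: the blind forecast that C4-C3 would change before C7-H7 along the path has the numbers leaning against it: they put C7-H7 ahead, though not by enough on every measure for a firm call. For the course of the path as a whole, the forecast that the path would run in two stages does not hold: the path has a single stage.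

The second point lies toward the close of the stretch, and the same three bonds are the ones to read there. At 96% of the stretch of the path in which the bonds change the electronic energy at B3LYP-D3(BJ)/def2-SVP in the gas phase is 57.9 kcal/mol above the minimum at the reactant end of the path, with C3-H7 at 1.12 Å (bond order 0.89), C7-H7 at 2.16 Å (0.01), C4-C3 at 2.23 Å (0.14). The point at 96% of that stretch is not the path's end: its energy stands 18.7 kcal/mol above the minimum at the product end of the path. The step as a whole carries a reaction energy of 39.2 kcal/mol in electronic energy between the minima at the two ends of the path at B3LYP-D3(BJ)/def2-SVP in the gas phase.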